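Start with the rings, as your question, which of these two turns about its ring-to-ring bond at the cheaper price, starts there. Compound P, `Cn1ncnc1COc1c(-c2ccccc2F)c2cn[n:7][c:9](-[c:2]3[c:1]([F:5])cc(F)c[c:3]3[F:4])[n:8]2[n:6]1`, has at its core a five-membered ring fused to a six-membered ring, with N8 at the fusion and bonded to N6 of the five-membered ring. The six-membered ring holds three nitrogens, and its C9 carries a benzene ring with three fluorines through C9-C2. The five-membered ring has two further arms: a fluorophenyl ring on one carbon and, on the next, an oxygen and methylene link to a methylated triazole ring. Compound Q, `CC(=O)Nc1c[cH:14][c:12](-[c:17]2[c:10]3[cH:11]cccc3c(=O)n(Cc3ccc(C#N)cc3)[n:15]2)[c:16]([F:18])n1`, has a benzene ring fused to a six-membered ring that holds N15, a second nitrogen and a carbonyl carbon. That second nitrogen bears a benzyl group with a nitrile opposite the methylene. C17 of this fused pair links through C17-C12 to a pyridine ring, whose ring nitrogen neighbours C16 on one side and, on the other, a carbon with an acetamide group.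

In each the step is a biaryl-type turn through the plane. Both bonds run from a carbon of a fused pair of rings to a carbon of a lone six-membered ring, and the far arms stay away from that bond. What differs is the set of neighbours on the flanks, and that is what to read next. The neural network potential OrbMol v2 gave energies and geometries alike. Begin with compound P and name the flanks atom by atom. Of the four atoms beside the axis of compound P, N7 is bare, N8 belongs to a fused ring, C1 bears a fluorine and C3 bears a fluorine. At the saddle point N8 of compound P faces C1 and N7 faces C3. At the start the twist about C9-C2 of compound P is about 65°, at the saddle point 0°, at the end about 65°. At the start C9-C2 of compound P is 1.48 Å, at the saddle point 1.50 Å, at the end 1.48 Å. On the edge where N8 of compound P faces C1, the closest contact at the saddle point is N6···F5 at 2.45 Å. Where N7 of compound P passes C3, N7···F4 closes to 2.46 Å at the saddle point. Gas-phase electronic energy is meant, and barriers count from the first minimum. The turn passes through a saddle point 18.3 kcal/mol above the start for compound P. One starting conformer of each molecule was followed. End minus start of compound P is 0.5 kcal/mol, too little to call one the lower. The potential was trained to reproduce ωB97M-V/def2-TZVPD results. Now do the same reading on the second drawing. Around C17-C12 of compound Q, N15 is bare, C10 belongs to a fused ring, C14 bears a hydrogen and C16 bears a fluorine. Going through the plane brings C10 of compound Q past C14 and N15 past C16. At the saddle point the angle between the two ring planes of compound Q comes to 7°; it is about 60° at the start and about 65° at the end. C17-C12 of compound Q is 1.48 Å at the start, 1.50 Å at the saddle point and 1.48 Å at the end. Where C10 of compound Q passes C14, the nearest approach is H11···H14 at 1.63 Å. On the edge where N15 of compound Q faces C16, the closest contact at the saddle point is N15···F18 at 2.51 Å. The turn here costs a climb of 11.7 kcal/mol to the saddle point for compound Q. One saddle point was located for each molecule, and no further one was sought. End minus start of compound Q comes to 0.3 kcal/mol, and the two count as level. Here is the answer to your question. Compound Q passes over a barrier 6.6 kcal/mol lower than that of compound P. Go back to both drawings with that gap in hand, and look past the flanks to the whole of each one. These are different molecules, so a gap in barrier need not come from the axis alone.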